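Which bonds have to be made and broken to take `Cl[C:6]#[N+:4][O-:3].[CH2:2]=[O:9]>>Cl[C:6]1=[N:4][O:3][CH2:2][O:9]1` from left to right?

As drawn, from left to right, this step is a 1,3-dipolar cycloaddition of a nitrile oxide to a carbonyl group.

Two bonds form, C6-O9 and O3-C2, and neither pair of atoms is joined on the left of the arrow. No bond breaks outright: every atom that starts with a bonded partner stays joined to that partner. C6-N4 is drawn as a triple bond in the left-hand molecule and as a double bond in the product, and O9-C2 drops to a single bond. N4 and O3 are joined by a single line on both sides of the drawing.

Now take the two molecules in turn. The nitrile oxide `[O-:3][N+:4]#[C:6]Cl` is a chain of four heavy atoms: chlorine, C6, N4 and O3. Chlorine sits on C6, and C6 is triple-bonded to N4. N4 carries a formal positive charge, and O3, at the end of the chain, carries a formal negative charge. The partner `[CH2:2]=[O:9]` is formaldehyde: C2 bears two hydrogens and a double bond to O9, and the molecule holds nothing else.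

C6 and O3 are the two ends of the reacting chain, so these are the atoms that take on new partners: C6 receives O9, and O3 receives C2. The chlorine on C6 and the two hydrogens on C2 are bystanders to the bond changes. At the saddle point the reacting atoms form a ring of five atoms.

The product `Cl[C:6]1=[N:4][O:3][CH2:2][O:9]1` is a neutral five-membered ring with both formal charges gone. In it, C6 bears the chlorine, and C2 is a methylene carbon between two oxygens.

Barriers from the separated molecules, in electronic energy, in the gas phase, on geometries optimised at B3LYP-D3(BJ)/def2-SVP. From B3LYP/def2-SVP to B3LYP-D3(BJ)/def2-SVP this step's barrier goes from 9.4 kcal/mol to 6.0 kcal/mol: by -3.4 kcal/mol. Eight of ten of the 47 steps of its class computed alike show a move between -6.6 kcal/mol and -4.8 kcal/mol, with a median of -5.5 kcal/mol: this step lies over the upper end of that span. For a next step of this class computed alike: add the class's median to the barrier at B3LYP/def2-SVP and allow for 1.1 kcal/mol: in eight of ten or more of these steps the sum lay that near the barrier at B3LYP-D3(BJ)/def2-SVP. For this step the sum is 3.9 kcal/mol and the barrier at B3LYP-D3(BJ)/def2-SVP 6.0 kcal/mol: 2.1 kcal/mol apart, outside the allowance; with nothing added the two barriers lie 3.4 kcal/mol apart; this step is one of the 47 steps counted.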